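Let us start with what the drawing gives us, before any energy goes on the board. On the left we have `C[C:2](=[O:3])[CH:10]=[C:7]=[O:5]`, with a methyl group on C2, O3 on that same carbon, and C7 doubly bonded to both C10 and O5. Beside it stands the alkyne `FC(F)(F)[C:4]#[CH:6]`, whose trifluoromethyl group sits on C4, while C6 carries a hydrogen. The other member uses `C[C:4]#[CH:6]`, with a methyl group on C4 and the rest unchanged. We write the whole reaction as `C[C:2](=[O:3])[CH:10]=[C:7]=[O:5].FC(F)(F)[C:4]#[CH:6]>>C[c:2]1[o:3][cH:6][c:4](C(F)(F)F)[c:7](=[O:5])[cH:10]1`. The two new bonds are O3-C6 and C7-C4. The product `Cc1cc(=O)c(C(F)(F)F)co1` is a six-membered ring. So the group we vary stands directly on an atom that gains a bond.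

What might we look for from these structures alone? The forecaster reasoned that O3 reaching for C6 would push negative character onto C4. It expected a trifluoromethyl group to support that character on the adjacent carbon, and it expected a methyl group to work against it. The forecaster thought that the trifluoromethyl group would also make C6 a better acceptor for the oxygen. The forecaster concluded that the trifluoromethyl member would have the lower barrier, and it guessed the size of the gap.

What follows is electronic energy at ωB97M-V/def2-TZVP on geometries from B3LYP-D3(BJ)/def2-SVP in the gas phase wherever nothing else is named, with each barrier counted from the separated molecules. The blind forecast that the trifluoromethyl member would have the lower barrier holds: the barrier in electronic energy above the separated molecules at ωB97M-V/def2-TZVP//B3LYP-D3(BJ)/def2-SVP in the gas phase for the trifluoromethyl member, 21.4 kcal/mol, is lower than that for the methyl member, 25.0 kcal/mol. The gap itself: the blind forecast of 3.0 kcal/mol for the gap by which the trifluoromethyl member would lie below the other, both barriers taken in electronic energy above the separated molecules at ωB97M-V/def2-TZVP//B3LYP-D3(BJ)/def2-SVP in the gas phase, came out 0.6 kcal/mol too small, which counts as a hit. Going from the trifluoromethyl group to the methyl group on C4, the barrier in electronic energy above the separated molecules at ωB97M-V/def2-TZVP//B3LYP-D3(BJ)/def2-SVP in the gas phase of the methyl member lies 3.6 kcal/mol above that of the trifluoromethyl member.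

We turn now to the two transition states, and one convention comes first: charges are IAO charges and bond orders are Wiberg bond orders in the IAO basis, at B3LYP-D3(BJ)/def2-SVP. The transition state is early in both members. The group stands on C4. The bond to ask about then is C7-C4: C7-C4 at the transition state of the trifluoromethyl member, 2.24 Å, is longer than that bond at the transition state of the methyl member, 2.14 Å. At the other alkyne carbon we look at O3-C6, and O3-C6 at the transition state of the methyl member, 2.19 Å, is longer than that bond at the transition state of the trifluoromethyl member, 2.07 Å. For the member with the trifluoromethyl group we can also compare the two bonds directly: C7-C4 and O3-C6 are about equally far along at the transition state of the trifluoromethyl member.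

Now we go round the reacting atoms, beginning with the carbon that bears the group: the charge on C4 at the transition state of the methyl member, -0.08 e, is more positive than that at the transition state of the trifluoromethyl member, -0.19 e. Its alkyne neighbour comes next: the charge on C6 at the transition state of the methyl member, -0.07 e, is more negative than that at the transition state of the trifluoromethyl member, -0.01 e. On the other reactant, the charge on C7 at the transition state of the methyl member, 0.42 e, is more negative than that at the transition state of the trifluoromethyl member, 0.46 e, and the charge on O3 at the transition state of the trifluoromethyl member, -0.41 e, and that at the transition state of the methyl member, -0.43 e, are about the same.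

The step ends at `Cc1cc(=O)c(C(F)(F)F)co1` in one member and `Cc1cc(=O)c(C)co1` in the other, and the reaction energy in electronic energy between the separate, relaxed molecules of the two sides at ωB97M-V/def2-TZVP//B3LYP-D3(BJ)/def2-SVP in the gas phase for the methyl member, -56.4 kcal/mol, is higher than that for the trifluoromethyl member, -61.8 kcal/mol. One more pair of barriers belongs on the board: the barrier in electronic energy above the separated molecules at B3LYP-D3(BJ)/def2-SVP in the gas phase for the methyl member, 16.5 kcal/mol, is higher than that for the trifluoromethyl member, 13.8 kcal/mol.

Does the O3-C6 distance at the transition state go along with the barrier in this pair?

In this pair the lower barrier in electronic energy above the separated molecules at ωB97M-V/def2-TZVP//B3LYP-D3(BJ)/def2-SVP in the gas phase goes with the shorter O3-C6 distance at the transition state.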